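`[CH:1]#[N+:7][NH-:6].CCC[C:9]1=[CH:8]CCCC1>>CCC[C@:9]12CCCC[C@H:8]1[CH:1]=[N:7][NH:6]2`

`[CH:1]#[N+:7][NH-:6].CC(=O)OC[C:9]1=[CH:8]CCCC1>>CC(=O)OC[C@:9]12CCCC[C@H:8]1[CH:1]=[N:7][NH:6]2`

Read from left to right, both reactions drawn here are of one class: each is a 1,3-dipolar cycloaddition of a nitrile imine to an alkene.

Same in both: the nitrile imine is the identical molecule, and the alkene is a cyclohexene ring each time. In the nitrile imine, C1 carries one hydrogen and is triple-bonded to N7, which has the formal positive charge; N7 is bonded to N6, which carries one hydrogen and the formal negative charge. In the cyclohexene, the ring double bond is C8-C9, with one hydrogen on C8 and the substituent on C9. Two bonds form, C1-C8 and N6-C9, and none breaks outright. C8-C9 drops to a single bond, and C1-N7 goes from triple to double. The one change: the propyl member has a straight three-carbon chain on C9, and the acetoxymethyl member has a methylene there, bonded through oxygen to an acetyl group, which makes an acetate ester. Either way the group sits directly on C9, an atom that takes a new bond. Each product is neutral: a five-membered ring of C1, N7, N6, C9 and C8, fused to the six-membered ring through C8-C9. C1 and N6 each keep their hydrogen, and C9 is a quaternary carbon bearing the group.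

The kind of energy and the level stay the same throughout: electronic energy, at B3LYP-D3(BJ)/def2-SVP; for either member a barrier is the height above the separated molecules; each structure is the one optimised in the gas phase, with the solvent model added by a single-point calculation; no lower barrier is named where the two lie within 1.0 kcal/mol.

The barriers in the gas phase are 7.4 kcal/mol for the propyl member and 4.0 kcal/mol for the acetoxymethyl member; the gap is 3.4 kcal/mol, and the lower barrier is the acetoxymethyl member's.

In a conductor-like polarizable continuum model of toluene one finds a barrier of 9.0 kcal/mol for the propyl member and of 6.5 kcal/mol for the acetoxymethyl member, a gap of 2.5 kcal/mol with the acetoxymethyl member as the lower.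

The change from the gas phase to the conductor-like model of toluene moves the propyl member's barrier by +1.6 kcal/mol and the acetoxymethyl member's by +2.5 kcal/mol: the gap (the acetoxymethyl member's barrier less the propyl member's) goes from -3.4 kcal/mol to -2.5 kcal/mol and so moves by 0.9 kcal/mol.

Across 51 counted pairs of 66 reactions in this class, a barrier's move has a median size of 1.3 kcal/mol, a gap's move one of 0.3 kcal/mol, and eight of ten gaps move by no more than 0.6 kcal/mol; 34 of the pairs have a gap that is called in the gas phase: in the conductor-like model of toluene the order is kept in 33 of these, turned round in none and too close to call in 1; this pair is among those counted.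

With a further pair of the class in view, carry the gap over from the gas phase to the conductor-like model of toluene unchanged and allow 0.6 kcal/mol, which covers eight cases of ten; against a gap's 0.3 kcal/mol, a barrier's own median move is 1.3 kcal/mol: twice as much or more; these numbers are on the change of medium alone, not on how true the continuum model is.

The gap of this pair moves by 0.9 kcal/mol, which lies beyond the 0.6 kcal/mol that covers eight cases of ten; the acetoxymethyl member has the lower barrier in the gas phase and in the conductor-like model of toluene alike: the order holds.

How often such an estimate holds was counted on some computed cases of the class; for further cases it may hold less often.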